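Question: which bonds change between which atoms in this step, and how does the shift of its barrier stand within its class?

In `CC(=O)[N-:9][N+:3](C)=[CH2:6]` an acetyl group sits on the negatively charged N9, and the positively charged N3 carries a methyl group and a double bond to the methylene end C6. In `COC(=O)O[CH:5]=[CH2:1]` a methoxycarbonyloxy group sits on C5 through its oxygen, and C5 is double-bonded to the methylene end C1. The step as drawn is `CC(=O)[N-:9][N+:3](C)=[CH2:6].COC(=O)O[CH:5]=[CH2:1]>>COC(=O)O[C@H:5]1[CH2:6][N:3](C)[N:9](C(C)=O)[CH2:1]1`. As drawn, from left to right, this step is a 1,3-dipolar cycloaddition of an azomethine imine to an alkene.

N3 is the middle atom of the chain N9, N3, C6, and the end atoms N9 and C6 each take a new bond to an alkene carbon. C6-C5 forms, on the carbon that bears the oxygen substituent, and N9-C1 forms, on the methylene end. C6-N3 drops to a single bond, and C5-C1 drops to a single bond. The product `COC(=O)O[C@H:5]1[CH2:6][N:3](C)[N:9](C(C)=O)[CH2:1]1` has a five-membered ring of C5, C6, N3, N9 and C1, with no formal charge on N3 or N9. C5, drawn as a stereocentre, is the one ring carbon with a substituent.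

Barriers are told in electronic energy, at B3LYP-D3(BJ)/def2-SVP; barriers are heights above the separated molecules; every structure stays as optimised in the gas phase; a solvent model changes the energy alone. The path computed for this step runs through the exo saddle point. This step's barrier is 9.2 kcal/mol in a conductor-like polarizable continuum model of acetonitrile and 8.1 kcal/mol in the SMD (solvation model based on density) continuum model of acetonitrile, and the shift is -1.1 kcal/mol. In the class as counted, 247 steps, the same change of model shifts the barrier by -0.7 kcal/mol in the median, and by -1.2 kcal/mol to -0.4 kcal/mol in eight of ten; this step is one of the counted; it lies within that span. As for a further step of this class, the class's rule gives that step's barrier in the SMD model of acetonitrile as the one in the conductor-like model of acetonitrile less 0.7 kcal/mol; the margin that goes with the estimate is 0.5 kcal/mol (so far does the span reach from its median); what the margin covers is the shift's spread among the counted steps, not a model's error; the margin of this class is larger than half of its median shift (0.5 kcal/mol against 0.7 kcal/mol): in eight of ten counted steps the barrier shifts the same way, by -1.2 kcal/mol at one end and -0.4 kcal/mol at the other. On the present step 9.2 kcal/mol less 0.7 kcal/mol comes out at 8.5 kcal/mol; computed in the SMD model of acetonitrile, the barrier is 8.1 kcal/mol, so that 0.4 kcal/mol lies between the two, inside the margin; without the 0.7 kcal/mol of the rule the gap is 1.1 kcal/mol.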